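The bonds to be made and broken can be read from the labels in `CC(=O)[N-:9][N+:6](C)=[CH2:7].OC[C:8]#[CH:3]>>CC(=O)[N:9]1[N:6](C)[CH2:7][C:8](CO)=[CH:3]1`. As drawn, from left to right, this step is a 1,3-dipolar cycloaddition of an azomethine imine to an alkyne. Two bonds have to be made, C7-C8 and N9-C3. Two more change without breaking: the C7-N6 double bond drops to a single bond, and the C8-C3 triple bond drops to a double bond.

Take the molecules one at a time. In `CC(=O)[N-:9][N+:6](C)=[CH2:7]` the three atoms that matter form the chain N9, N6, C7. N9 carries the formal negative charge and an acetyl group, attached through the carbonyl carbon. N6 carries the formal positive charge and a methyl group, and it is double-bonded to C7. C7 is a methylene end with two hydrogens and nothing else on it.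

The partner, `OC[C:8]#[CH:3]`, is a terminal alkyne. C8 is the substituted alkyne carbon and carries a hydroxymethyl group. C3 is the end of the alkyne and carries one hydrogen. As drawn, the hydroxyl group stays outside the bond changes.

The pairing as drawn joins the methylene end C7 to the substituted carbon C8, and the acetyl-bearing nitrogen N9 to the terminal carbon C3.

The product has a new five-membered ring of N9, N6, C7, C8 and C3, with its double bond at C8-C3. The formal charges on N9 and N6 are gone. N9 bears the acetyl group and N6 the methyl group, C7 is a ring methylene, C8 bears the hydroxymethyl group, and C3 bears its hydrogen.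

The geometries come from B3LYP-D3(BJ)/def2-SVP; the barriers, electronic energies in the gas phase, count from the separated molecules. -7.2 kcal/mol: by so much this step's barrier moves from B3LYP/def2-SVP, 14.2 kcal/mol, to B3LYP-D3(BJ)/def2-SVP, 7.0 kcal/mol. For that change the class's median is -7.6 kcal/mol over 53 steps computed alike; eight of ten lie between -9.3 kcal/mol and -6.8 kcal/mol; this step lies inside that span. A next step of this class computed alike: its barrier at B3LYP/def2-SVP plus the class's median, give or take 1.7 kcal/mol, is what to expect at B3LYP-D3(BJ)/def2-SVP: it held in eight of ten or more of these steps. For this step the sum is 6.6 kcal/mol and the barrier at B3LYP-D3(BJ)/def2-SVP 7.0 kcal/mol: 0.4 kcal/mol apart, within the allowance; taken as it is, the barrier at B3LYP/def2-SVP misses that at B3LYP-D3(BJ)/def2-SVP by 7.2 kcal/mol; this step is one of the 53 steps counted.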